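Both sides of this step carry the same five-membered lactone ring with its benzoate ester, and the same ligand frame on ruthenium. What happens to the ketone beside that ring? Here is the step: `C[C@@H]1[C@H](OC(=O)c2ccccc2)OC(=O)[C@]1(C)[C:4](C)=[O:6].[RuH:5]<-1<-2<-3<-4<-56(<-[cH]7[c]1([cH]2[cH]5[c]4(C(C)C)[cH]37)C)<-[NH2:3]CC[N]6S(=O)(=O)C>>C[C@@H]1[C@H](OC(=O)c2ccccc2)OC(=O)[C@]1(C)[C@H:4](C)[OH:6].[Ru:5]<-1<-2<-3<-4<-56(<-[c]7(C)[cH]5[cH]1[c]2([cH]4[cH]37)C(C)C)[NH:3]CC[N]6S(=O)(=O)C`

The change drawn is a transfer of two hydrogens, one from ruthenium and one from nitrogen, to a carbonyl group. By the drawing, C4-H5 and O6-H3 form while Ru5-H5 and N3-H3 break, and the ketone of the starting form ends as a secondary alcohol in the final form. A neural network potential named OrbMol v2 provided coordinates and energies. Arrows mark ligand atoms that lend electrons to the metal, and arrows from neighbouring carbons stand for one side-on hold. The ligands of Ru5 at the start include cymene and a mesylated ethylenediamine. Ru5 also holds H5 as a hydride, N3 of the diamine carries H3, and C4 sits between a methyl group and the quaternary lactone carbon. At the start and at the end the two molecules make up one complex.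

The forecaster saw the structures, the type of step, the method and a remark on the start, and no number. The forecaster pictured the metal hydride H5 and the nitrogen proton H3 moving to the carbonyl through a six-membered, outer-sphere arrangement, with the ketone staying off ruthenium. It reasoned that N3-H3 could hydrogen-bond to O6 in advance, making the reference minimum a pre-organised encounter complex and lowering the apparent barrier. It judged that the mesyl group withdrew electron density from the metal, leaving H5 less hydridic and N3-H3 more acidic, and that the sulfonamide nitrogen then supported the electron-poor metal product. At C4 it weighed the crowding from the methyl group and the quaternary carbon against the electron pull of the lactone, and it settled on a moderate barrier. It expected a slightly uphill step, with the new bonds at C4 and O6 offset by the metal losing its hydride and becoming unsaturated. It also expected an asynchronous saddle point, with hydride transfer leading and proton transfer following.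

OrbMol v2 approximates ωB97M-V/def2-TZVPD; a small network taught at this level on similar steps corrected its electronic energies. Electronic energies hold no zero-point energy, while a hydrogen moves in this step. The measure is gas-phase electronic energy, from the first minimum. The computation shows a 19.1 kcal/mol barrier. The start is one located arrangement of the partners, in one conformer, which need not be the lowest. The step ends 3.8 kcal/mol above its start. On the barrier the forecaster said 11.0 kcal/mol, which is 8.1 kcal/mol too low. The guess for end minus start, 4.0 kcal/mol, lay 0.2 kcal/mol too high.

Now look at the ring through which H5 and H3 travel: Ru5, H5, C4, O6, H3 and N3. For the bonds being made, C4-H5 is 1.25 Å at the top of the barrier, and at the top of the barrier O6-H3 comes to 1.42 Å. For the bonds being given up, Ru5-H5 is 1.96 Å at the top of the barrier, and N3-H3 is 1.12 Å at the top of the barrier. Around them, Ru5-N3 is 2.10 Å at the top of the barrier, and O6-C4 is 1.32 Å at the top of the barrier. The line of each transfer can be read too: the angle Ru5-H5-C4 is 148° at the top of the barrier, and the angle N3-H3-O6 is 163° at the top of the barrier. At the transition state the hydride lies nearer to carbon than to the metal but still bridges both, and the proton is on the move. Now set those lengths beside the forecast. On C4-H5 at the transition state the forecaster offered 1.55 Å, which is 0.30 Å too long. On Ru5-H5 at the saddle the forecaster gave 1.72 Å, which is 0.24 Å too short. Bond lengths at the start and the end are left out, as too few were checked. A stop on the way, at an ion pair in which only the hydride has moved, is not ruled out by this method, and it would mean a second saddle point.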